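`C[BH-:1](C)[N+:8](C(F)(F)F)=[CH2:7]`

Boron B1 carries two methyl groups and one hydrogen, H1, and it is bonded to N8. Next door, N8 carries a trifluoromethyl group and the methylene end C7, joined to it by a double bond. B1 bears a formal minus charge and N8 a formal plus charge, and the molecule as a whole is neutral. The drawn reaction is `C[BH-:1](C)[N+:8](C(F)(F)F)=[CH2:7]>>C[B:1](C)[N:8](C(F)(F)F)[CH3:7]`. The step drawn here, read from left to right, is a hydride shift from boron to carbon in the Lewis adduct of a borane and an imine. The step starts from the Lewis adduct of the borane and the imine, and the B-N bond stays; the saddle point and the path are computed here for that adduct alone, in the gas phase.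

The product, `C[B:1](C)[N:8]([CH3:7])C(F)(F)F`, is also one molecule, and it carries no formal charges. In it B1 is bonded to three atoms: the two methyl carbons and N8. N8 is bonded to B1, the trifluoromethyl carbon and C7, which is now a methyl group with the former H1 as its third hydrogen. New on the product side is H1-C7; gone is B1-H1. C7-N8 drops to a single bond.

Reaction energies are differences between the reactant and the product, each at its lowest located minimum; the energies are electronic, in the gas phase; one set of geometries, optimised at B3LYP-D3(BJ)/def2-SVP, serves both levels. This step's reaction energy reads -47.6 kcal/mol at B3LYP-D3(BJ)/def2-SVP and -46.5 kcal/mol at B3LYP-D3(BJ)/def2-TZVP: the reaction energy shifts by +1.1 kcal/mol. Among the 90 steps counted for this class, the median shift is +1.3 kcal/mol and eight of ten fall between +0.9 kcal/mol and +1.6 kcal/mol; among those counted, this step lies inside that span. For a further step of this class, add 1.3 kcal/mol to its reaction energy at B3LYP-D3(BJ)/def2-SVP to estimate the one at B3LYP-D3(BJ)/def2-TZVP, with a margin of 0.4 kcal/mol, as far as that span reaches from the median; the margin is on the shift between the two levels alone, not on how accurate either level is. This step by the rule: -47.6 kcal/mol plus 1.3 kcal/mol comes to -46.3 kcal/mol; the calculation at B3LYP-D3(BJ)/def2-TZVP has -46.5 kcal/mol; the difference, 0.2 kcal/mol, is inside the margin.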